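`c1ccc(cc1)-c1nc([c:8]([c:3]([NH:6][C:2](=[O:7])[CH:5]2CCC[CH2:4]2)n1)C#N)-c1ccccc1`

Look first at what sits on the amide. A cyclopentane ring hangs from the carbonyl carbon C2 through its ring carbon C5, and a pyrimidine ring hangs from the amide nitrogen N6 through its ring carbon C3. On the pyrimidine, C3 has a ring nitrogen on one side and C8, which carries the nitrile, on the other. Two phenyl rings sit on the far part of that ring, one on the carbon next to C8 and one on the carbon between the ring nitrogens. Here is the whole molecule: `c1ccc(cc1)-c1nc([c:8]([c:3]([NH:6][C:2](=[O:7])[CH:5]2CCC[CH2:4]2)n1)C#N)-c1ccccc1`.

No bond forms or breaks: this is a rotation around the bond from carbon to nitrogen in an N-aryl amide. The axis is C2-N6, with O7 and C5 on its carbon end and H6 and C3 on its nitrogen end. Behind both energies and geometries stands a neural network potential, OrbMol v2.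

The drawing leaves several things open. Which neighbour of N6 faces O7 at each end of the turn? Where do those neighbours stand halfway? Does the axis stretch on the way over? Does N6 keep its three bonds in one plane? Do the pyrimidine and the cyclopentane hold still while the amide turns? What does the trip cost?

Start with the two ends of the turn. In the first minimum C3 stands on the side of O7, and in the second minimum H6 does. The torsion angle O7-C2-N6-C3 moves from about 5° through -79° in the transition structure to about -175°, and the torsion O7-C2-N6-H6 goes from about 155° through 63° at the transition state to about 20°. At the saddle point C3 and H6 straddle the carbonyl plane and lean toward O7.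

Now follow the axis itself. C2-N6 is 1.40 Å in the first minimum, 1.46 Å at the transition state and 1.40 Å in the second minimum. The angle sum at N6 is 353° in the first minimum, about 350° at the saddle point and 358° in the second minimum.

Then look at the two rings. The group joined through C3-N6 turns as well, and the twist about C3-N6 (zero when flat) moves from about 50° through about 25° at the saddle to about 50°. The group joined through C2-C5 turns as well: in the first minimum the torsion N6-C2-C5-C4 is about 65°, at the transition state 73°, in the second minimum about 100°. The potential mimics ωB97M-V with def2-TZVPD.

Now for the energies. The scale is gas-phase electronic energy, from the starting form. The amide turns over a 9.4 kcal/mol barrier. The path began from a single starting conformer. The step ends 2.9 kcal/mol above its start. That leaves a barrier of 6.5 kcal/mol for the way back. Only one of the two paths over the top was followed.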